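The question is what "the barrier" of this step amounts to, and how far its value hangs on the level of theory.

In `O=c1o[cH:3][cH:2][cH:7][cH:9]1.C[C:4](c1ccc(F)cc1)=[CH2:1]>>C[C@@:4]1(c2ccc(F)cc2)[C@H:3]2OC(=O)[C@H:9]([CH:7]=[CH:2]2)[CH2:1]1`, C3 sits next to the ring oxygen of the pyrone and C9 next to its carbonyl carbon, while in the alkene C4 carries a methyl group and a fluorophenyl group and C1 is a methylene end. The step drawn here, read from left to right, is a Diels-Alder reaction of a 2-pyrone with an alkene. C9-C1 forms and C3-C4 forms, so the methylene end goes to the carbon beside the carbonyl group and the substituted carbon goes to the carbon beside the ring oxygen. C1-C4 drops to a single bond, C9-C7 and C2-C3 drop to single bonds, and C7-C2 rises to a double bond. The ester group stays in the product and links C3 to C9.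

Two questions are open at this point: how high does the saddle point between these two ends lie, and does that height stay one number once the level of theory changes? What follows is electronic energy at ωB97M-V/def2-TZVP on geometries from B3LYP-D3(BJ)/def2-SVP in the gas phase wherever nothing else is named, with each barrier counted from the separated molecules. For the saddle point the calculation gives a 21.2 kcal/mol barrier in electronic energy above the separated molecules at ωB97M-V/def2-TZVP//B3LYP-D3(BJ)/def2-SVP in the gas phase.

What happens to that number when the geometries stay and only the level is changed? The barrier in electronic energy above the separated molecules in the gas phase, always with the saddle point and the minima on both sides as optimised at B3LYP-D3(BJ)/def2-SVP, comes to 16.4 kcal/mol at B3LYP-D3(BJ)/def2-SVP, 29.6 kcal/mol at B3LYP/6-31G(d), 13.4 kcal/mol at PBE0-D3(BJ)/def2-SVP, 21.4 kcal/mol at ωB97X-D/6-311+G(d,p) and 21.2 kcal/mol at ωB97M-V/def2-TZVP. How does each of the other levels stand against the level that supplied the geometries? Taking them one at a time, set against B3LYP-D3(BJ)/def2-SVP, B3LYP/6-31G(d)//B3LYP-D3(BJ)/def2-SVP raises the barrier, counted from the separated molecules, by 13.2 kcal/mol, both in electronic energy in the gas phase. Next, set against B3LYP-D3(BJ)/def2-SVP, PBE0-D3(BJ)/def2-SVP//B3LYP-D3(BJ)/def2-SVP lowers the barrier, counted from the separated molecules, by 3.0 kcal/mol, both in electronic energy in the gas phase. Last, set against B3LYP-D3(BJ)/def2-SVP, ωB97X-D/6-311+G(d,p)//B3LYP-D3(BJ)/def2-SVP raises the barrier, counted from the separated molecules, by 5.0 kcal/mol, both in electronic energy in the gas phase.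

What remains to be asked is where the step leads once both new bonds stand. The path closes with a -10.8 kcal/mol reaction energy in electronic energy between the minima at the two ends of the path at B3LYP-D3(BJ)/def2-SVP in the gas phase. The step ends with a -18.8 kcal/mol reaction energy in electronic energy between the minima at the two ends of the path at ωB97M-V/def2-TZVP//B3LYP-D3(BJ)/def2-SVP in the gas phase.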